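`CC(=O)/[CH:3]=[N+:6](/C)[O-:1].CO[C:9](C)=[CH2:7]`

What barrier and what reaction energy does this step have at each level of theory, on one set of optimised geometries? C3 carries an acetyl group and one hydrogen and is double-bonded to N6, which carries a methyl group and O1; formally, N6 is positive and O1 negative. C9 carries a methoxy group and a methyl group and is double-bonded to C7, a methylene end. The step as drawn is `CC(=O)/[CH:3]=[N+:6](/C)[O-:1].CO[C:9](C)=[CH2:7]>>CO[C@@:9]1(C)[O:1][N:6](C)[C@H:3](C(C)=O)[CH2:7]1`. As drawn, from left to right, this step is a 1,3-dipolar cycloaddition of a nitrone to an alkene. C3-C7 and O1-C9 are the two bonds that form, and they close the ring of the product. C3-N6 drops to a single bond, and C7-C9 drops to a single bond. At the saddle point the reacting atoms form a ring of five atoms, and the shape there is exo, with the acetyl carbonyl group s-trans to the C3-N6 bond.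

That saddle point and the minima on both sides were optimised at B3LYP-D3(BJ)/def2-SVP; every other level is a single point on those geometries. Two things are open at each level: how high is the barrier, and what is the reaction energy? And how far does each barrier stand from the one at the geometry's own level?

What follows is electronic energy at B3LYP-D3(BJ)/def2-SVP in the gas phase, with each barrier counted from the separated molecules, wherever nothing else is named. The starting figure for the step is an 8.6 kcal/mol barrier at B3LYP-D3(BJ)/def2-SVP in the gas phase, in electronic energy, above the separated molecules. For the whole step there is a -31.3 kcal/mol reaction energy at B3LYP-D3(BJ)/def2-SVP in the gas phase, in electronic energy, between the separate, relaxed molecules of the two sides.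

Take the basis set first, with the functional of the geometry kept. The step now shows a 14.3 kcal/mol barrier at B3LYP-D3(BJ)/def2-TZVP//B3LYP-D3(BJ)/def2-SVP in the gas phase, in electronic energy, above the separated molecules. Its two sides stand at a -23.3 kcal/mol reaction energy at B3LYP-D3(BJ)/def2-TZVP//B3LYP-D3(BJ)/def2-SVP in the gas phase, in electronic energy, between the separate, relaxed molecules of the two sides. Going from B3LYP-D3(BJ)/def2-SVP to B3LYP-D3(BJ)/def2-TZVP//B3LYP-D3(BJ)/def2-SVP, in electronic energy in the gas phase, raises the barrier, counted from the separated molecules, by 5.7 kcal/mol.

Now comes a second functional in two basis sets, one after the other. The first of the pair gives a 10.0 kcal/mol barrier at M06-2X/6-31G(d)//B3LYP-D3(BJ)/def2-SVP in the gas phase, in electronic energy, above the separated molecules. Its figure for the whole step is a -43.2 kcal/mol reaction energy at M06-2X/6-31G(d)//B3LYP-D3(BJ)/def2-SVP in the gas phase, in electronic energy, between the separate, relaxed molecules of the two sides. Going from B3LYP-D3(BJ)/def2-SVP to M06-2X/6-31G(d)//B3LYP-D3(BJ)/def2-SVP, in electronic energy in the gas phase, raises the barrier, counted from the separated molecules, by 1.4 kcal/mol. The second of the pair gives a 14.9 kcal/mol barrier at M06-2X/def2-TZVP//B3LYP-D3(BJ)/def2-SVP in the gas phase, in electronic energy, above the separated molecules. For the two sides it has a -34.9 kcal/mol reaction energy at M06-2X/def2-TZVP//B3LYP-D3(BJ)/def2-SVP in the gas phase, in electronic energy, between the separate, relaxed molecules of the two sides. Going from B3LYP-D3(BJ)/def2-SVP to M06-2X/def2-TZVP//B3LYP-D3(BJ)/def2-SVP, in electronic energy in the gas phase, raises the barrier, counted from the separated molecules, by 6.3 kcal/mol.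

Two further functionals close the series, both in the basis set just used. The first brings a 13.0 kcal/mol barrier at PBE0-D3(BJ)/def2-TZVP//B3LYP-D3(BJ)/def2-SVP in the gas phase, in electronic energy, above the separated molecules. With it goes a -32.2 kcal/mol reaction energy at PBE0-D3(BJ)/def2-TZVP//B3LYP-D3(BJ)/def2-SVP in the gas phase, in electronic energy, between the separate, relaxed molecules of the two sides. Going from B3LYP-D3(BJ)/def2-SVP to PBE0-D3(BJ)/def2-TZVP//B3LYP-D3(BJ)/def2-SVP, in electronic energy in the gas phase, raises the barrier, counted from the separated molecules, by 4.4 kcal/mol. The last brings a 16.2 kcal/mol barrier at ωB97X-D/def2-TZVP//B3LYP-D3(BJ)/def2-SVP in the gas phase, in electronic energy, above the separated molecules. Beside it stands a -32.0 kcal/mol reaction energy at ωB97X-D/def2-TZVP//B3LYP-D3(BJ)/def2-SVP in the gas phase, in electronic energy, between the separate, relaxed molecules of the two sides. Going from B3LYP-D3(BJ)/def2-SVP to ωB97X-D/def2-TZVP//B3LYP-D3(BJ)/def2-SVP, in electronic energy in the gas phase, raises the barrier, counted from the separated molecules, by 7.6 kcal/mol. Endo and exo go by the alkene's methyl group here, and not by its ether group.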